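The step is drawn as `C/[C:7]([CH3:1])=[CH:8]/[CH:3]=[N:9]/C1CCC1>>C[C:7](=[CH2:1])/[CH:8]=[CH:3]\[NH:9]C1CCC1`, with a cyclobutyl group on the nitrogen N9 and two methyl groups on C7, one of them C1. As drawn, from left to right, this step is a [1,5] sigmatropic shift of hydrogen from a methyl group, cis to the imine carbon and facing the lone pair of nitrogen, to the nitrogen of a 1-azadiene, giving a dienamine. On the left stands `CC(C)=C/C=N/C1CCC1`, the azadiene, whose reacting atoms form the chain C1, C7, C8, C3, N9, with C1 and N9 at its two ends. On the right stands `[CH2:1]=[C:7](C)/[CH:8]=[CH:3]\[NH:9]C1CCC1`, the dienamine, an isomer of the left side. The new bond on the product side is H1-N9, and the bond that is gone is H1-C1. C1, a methyl carbon on the left, is a methylene end on the right, and N9, which bears no hydrogen on the left, bears the former H1 on the right. C1-C7 rises to a double bond, and C8-C3 rises to a double bond as well. C7-C8 drops to a single bond, and C3-N9 drops to a single bond, leaving N9 an amine nitrogen. On the left the cyclobutyl group is drawn trans to C8 across C3-N9. On the right C7 and N9 are drawn cis across C8-C3. Each reaction energy is the difference between the reactant and the product, each at its lowest located minimum: what the product side has, less what the reactant side has; the class is one in which one molecule becomes another; everything here is at B3LYP-D3(BJ)/def2-SVP in the gas phase, the geometries and harmonic frequencies too. The correction of this step is +0.8 kcal/mol: its reaction energy is 4.1 kcal/mol in electronic energy and 4.9 kcal/mol with zero-point energy. Every vibration keeps some energy even at absolute zero, its zero-point energy; as many molecules leave as entered, and what changes is how stiff the vibrations are. Leaving the class aside and counting all 14,077 computed steps in which one molecule becomes another, none larger than 26 non-hydrogen atoms, the middle one of the corrections is 0.0 kcal/mol; four in five stay between -0.9 kcal/mol and +1.8 kcal/mol; so a step of no known class is estimated by its electronic reaction energy unchanged, with 1.8 kcal/mol as the margin. Among 71 counted steps of this class the median correction is +0.9 kcal/mol; +0.8 kcal/mol to +1.2 kcal/mol holds four in five; the step told here stands at the lower end of that range. With the class known, add 0.9 kcal/mol to a further step's electronic reaction energy to get the one with zero-point energy, with a margin of 0.3 kcal/mol, that range's farthest reach from its median; both margins are on the correction between the two kinds of energy, neither on the level's own error. Here the rule by the count of molecules leaves 4.1 kcal/mol as it stands, and the calculation gives 4.9 kcal/mol: a gap of 0.8 kcal/mol, inside that rule's margin of 1.8 kcal/mol. The class's rule, worked likewise: 4.1 kcal/mol plus 0.9 kcal/mol gives 5.0 kcal/mol, 0.1 kcal/mol from the computed 4.9 kcal/mol, inside the class's margin of 0.3 kcal/mol; the nearer estimate is the class's.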